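Looking at `CC(C)Oc1cccc([C:6]2=[CH:9][C:1](=[O:3])[C:4](=[O:8])[O:5]2)c1>>CC(C)Oc1cccc([C:6]([CH:9]=[C:1]=[O:3])=[O:5])c1.[C-:4]#[O+:8]`, the forecaster reasoned that the ring would shed carbon monoxide from C4 and that the other four ring atoms would unfold into a ketene. As drawn, from left to right, this step is a loss of carbon monoxide from a furan-2,3-dione to an alpha-oxoketene.

The ring is five-membered: C6, C9, C1, C4 and O5. C1 carries O3 and C4 carries O8, so two carbonyl groups stand side by side. C6 carries the aryl ring with its alkoxy group. Two bonds must break, O5-C4 and C4-C1, and C4 leaves with O8 as carbon monoxide. O5-C6 rises to a double bond, C1-C9 rises to a double bond and C4-O8 rises to a triple bond, while C9-C6 drops to a single bond.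

The forecaster reasoned that two adjacent carbonyls in one ring should be a poor arrangement. It reasoned that carbon monoxide should be an excellent fragment to lose, and it expected conjugation through to the aryl ring to help the ketene. From this the forecaster concluded that the transition state should sit about midway between the two ends. The forecaster expected C4-C1 to be the longer of the two breaking bonds at that point. It reasoned that C1 would already be taking on ketene character. It thought the lone pairs on O5 would go on supporting C4 for some time, and it expected O5-C4 to stay the shorter bond for that reason. The forecaster assumed that moderate heating should be enough to break this ring open, and it judged the height of the barrier from that.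

Now the calculated path, with the two breaking bonds up front. The carbon-oxygen bond runs from an O5-C4 distance of 1.39 Å at the reactant end of the path to an O5-C4 distance of 2.07 Å at the transition state. The forecast of 1.85 Å for O5-C4 came out 0.22 Å too short. The carbon-carbon bond goes from a C4-C1 distance of 1.56 Å at the reactant end of the path to a C4-C1 distance of 2.08 Å at the transition state. The forecast of 2.00 Å for C4-C1 came out 0.08 Å too short, which counts as a hit.

The motion that carries the ring over the top comes with a single imaginary frequency of 260i cm-1, and of the stretching of the two breaking bonds in the imaginary mode, C4-C1 makes up 65%. Along the path the bonds change in one stage.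

Bond orders are Wiberg bond orders in the IAO basis and charges are IAO charges. The leaving carbon goes from 0.47 e on C4 at the reactant end of the path to 0.27 e on C4 at the transition state. The ring oxygen goes from -0.32 e on O5 at the reactant end of the path to -0.42 e on O5 at the transition state.

At the transition state the calculation has O5-C4 with a bond order of 0.25 and C4-C1 with a bond order of 0.35. The rest of the skeleton shows O5-C6 with a bond order of 1.55, C1-C9 with a bond order of 1.45 and C9-C6 with a bond order of 1.20. The departing carbonyl stands at C4-O8 with a bond order of 2.39, and the ketene carbonyl at C1-O3 with a bond order of 1.95.

How far have the two breaking bonds come? O5-C4 has made 75% of its change in bond order, and C4-C1 has made 60% of its change in bond order. On average the two breaking bonds stand at 67% of their change in bond order. The blind forecast that the transition state would be central does not hold: the transition state is late.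

That leaves the energy. Unless something else is named, an energy here is an electronic energy at B3LYP-D3(BJ)/def2-SVP in the gas phase, and a barrier is counted from the minimum at the reactant end of the path. Between the ring and the two fragments the calculation puts a 19.5 kcal/mol reaction energy in electronic energy between the minima at the two ends of the path at B3LYP-D3(BJ)/def2-SVP in the gas phase. The top of the climb comes at a barrier of 28.7 kcal/mol in electronic energy above the minimum at the reactant end of the path at B3LYP-D3(BJ)/def2-SVP in the gas phase. The blind forecast of 32.0 kcal/mol for the barrier in electronic energy above the minimum at the reactant end of the path at B3LYP-D3(BJ)/def2-SVP in the gas phase came out 3.3 kcal/mol too high.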